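`FC(F)(F)[C:6]1=[CH:9][CH2:4]C[CH2:7]1>>FC(F)(F)[C:6]1=[CH:7]C[CH:4]=[CH:9]1.[H][H]`

`CC(C)(C)[C:6]1=[CH:9][CH2:4]C[CH2:7]1>>CC(C)(C)[C:6]1=[CH:7]C[CH:4]=[CH:9]1.[H][H]`

Taken from left to right as drawn, the one reaction is a loss of dihydrogen from a five-membered ring (a 1,4-elimination across the ring) and so is the other.

Both reactions share one ring skeleton and one set of bond changes. On the left-hand side of the trifluoromethyl member and of the tert-butyl member stands a five-membered ring with a double bond between C6 and C9, with H4 on C4 and H7 on C7. On the right-hand side stand a five-membered ring with two double bonds and a molecule of dihydrogen. H4-H7 forms, while H4-C4 and C7-H7 break. Within the ring, C4-C9 rises to a double bond, C6-C7 rises to a double bond, and C9-C6 drops to a single bond. The one group changed is the substituent on C6: a trifluoromethyl group in the trifluoromethyl member, a tert-butyl group in the tert-butyl member. On both sides it sits on C6, an end of C6-C7 and of C9-C6. C7, which gives up H7, is the ring neighbour of C6, and C9 separates C6 from C4, the atom that gives up H4.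

Reactants and products keep their gas-phase structures, and the solvent model is applied to these in a single-point calculation; a reaction energy is, for both members, the difference between the separate, relaxed molecules of the two sides, left-hand side subtracted from right-hand side; a difference of 1.0 kcal/mol or less is too close to call; above that, the lower reaction energy is the more negative or less positive one; what is compared throughout is the electronic reaction energy at B3LYP-D3(BJ)/def2-SVP.

The trifluoromethyl member's reaction energy in the gas phase amounts to 33.7 kcal/mol, the tert-butyl member's to 32.4 kcal/mol; the difference comes to 1.3 kcal/mol, and the lower value belongs to the tert-butyl member.

In a conductor-like polarizable continuum model of acetonitrile, 32.6 kcal/mol is computed as the reaction energy of the trifluoromethyl member, 31.2 kcal/mol as that of the tert-butyl member; the two differ by 1.4 kcal/mol, with the tert-butyl member the lower.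

The tert-butyl member's reaction energy less the trifluoromethyl member's equals the energy of an exchange on paper, in which the tert-butyl member's reaction runs forwards and the trifluoromethyl member's backwards.

Putting the conductor-like model of acetonitrile in place of the gas phase shifts the trifluoromethyl member's reaction energy by -1.1 kcal/mol and the tert-butyl member's by -1.2 kcal/mol; with its sign, the difference is -1.3 kcal/mol before and -1.4 kcal/mol after the change, 0.1 kcal/mol apart.

The count for this class covers 213 pairs built from 178 reactions: by size, reaction energies shift by 1.1 kcal/mol in the median and differences change by 0.1 kcal/mol; eight in ten differences change by no more than 0.3 kcal/mol; 88 pairs can be ranked in the gas phase, and in the conductor-like model of acetonitrile the ranking is unchanged in 82, reversed in none and lost, as too close, in 6; that count includes this pair.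

For a pair of the class that was not counted, estimate the difference in the conductor-like model of acetonitrile by the one in the gas phase; eight times out of ten the two lie within 0.3 kcal/mol; of the 88 ranked pairs the ranking survives in 82; the 0.1 kcal/mol of a difference compares with 1.1 kcal/mol for a reaction energy on its own: at least double; agreement between the two settings is counted; the accuracy of the continuum model is a separate matter.

Held against that rule, this pair's difference changes by 0.1 kcal/mol, within the rule's 0.3 kcal/mol; in the gas phase as in the conductor-like model of acetonitrile, the lower reaction energy belongs to the tert-butyl member.

How often such an estimate holds was counted on some computed cases of the class; for further cases it may hold less often.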